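Look at the reactant `C[CH2:4][C:7](N)=[C:2](O)[OH:6]` with me, and start with the groups around the reacting atoms. C4 is a methylene carbon: it carries a methyl group, the hydrogen H4, and it is bonded to C7. C7 bears the amino group and is drawn with a double bond to C2. C2 carries two hydroxyl groups, and one of them is O6 with its hydrogen H6. With labels the step is `C[CH2:4][C:7](N)=[C:2](O)[OH:6]>>C/[CH:4]=[C:7](/N)[C:2](O)=[O:6].[H][H]`.

Which bonds have to change? C4-H4 breaks and O6-H6 breaks. H6-H4 forms, and that new bond is the whole of the second product, `[H][H]`. In the skeleton, C4-C7 rises to a double bond, C2-C7 drops to a single bond, and C2-O6 rises to a double bond, so the organic product is `C/[CH:4]=[C:7](/N)[C:2](=[O:6])O`. Count the atoms that take part: H4, C4, C7, C2, O6, H6. At the transition state they form a ring of six atoms.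

What would you say with nothing but these drawings? The forecaster reasoned that six electrons move round the ring in a single event, so it expected one saddle point with nothing hidden along the way. The forecaster argued that two strong bonds to hydrogen must be given up while the new bond between the hydrogens is only partly made, so the climb should be demanding. It thought the hydroxyl hydrogen to be protic and the hydrogen on C4 to leave like a hydride, and it expected the bond at oxygen to loosen ahead of the bond at carbon. The forecaster reasoned that the bond at carbon must be largely gone ahead of the completion of the new bond, so the transition state should sit late.

Now walk the path from the reactant end. Two conventions come with us. For the energies, energies are given in electronic energy at B3LYP-D3(BJ)/def2-SVP in the gas phase, unless something else is named, and a barrier is counted from the minimum at the reactant end of the path. For the bonds, charges are IAO charges and bond orders are Wiberg bond orders in the IAO basis.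

Where do the two hydrogens stand on the way up? Watch the distance between them and the two bonds that still tie them to the skeleton: 24% into the stretch of the path in which the bonds change, the electronic energy at B3LYP-D3(BJ)/def2-SVP in the gas phase stands at 39.7 kcal/mol above the minimum at the reactant end of the path; H6-H4 is 1.18 Å long (bond order 0.21), C4-H4 is 1.45 Å long (0.64), O6-H6 is 1.15 Å long (0.62).

How high is the top? The saddle point brings a 47.8 kcal/mol barrier in electronic energy above the minimum at the reactant end of the path at B3LYP-D3(BJ)/def2-SVP in the gas phase. On the same geometries the second method has a 54.1 kcal/mol barrier in electronic energy above the minimum at the reactant end of the path at ωB97M-V/def2-TZVP//B3LYP-D3(BJ)/def2-SVP in the gas phase. Against that height, the blind forecast of 62.0 kcal/mol for the barrier in electronic energy above the minimum at the reactant end of the path at B3LYP-D3(BJ)/def2-SVP in the gas phase came out 14.2 kcal/mol too high.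

And where on the path is that top? The transition state lies at 40% of the stretch of the path in which the bonds change. As for its position, the blind forecast that the transition state would be late does not hold: judged by how far the bond changes have come, the transition state is central.

Do the two breaking bonds go in a sequence? You can put their marks side by side: O6-H6 reaches half of its change at 36% of the stretch of the path in which the bonds change, and C4-H4 reaches half of its change at 33% of that stretch. The blind forecast that O6-H6 would change before C4-H4 along the path stays open: the calculation does not settle it.

Now go beyond the saddle point and look at the same three contacts on the product side, where the pair of hydrogens is what you want to keep your eye on: 74% into the stretch of the path in which the bonds change, the electronic energy at B3LYP-D3(BJ)/def2-SVP in the gas phase stands at 36.7 kcal/mol above the minimum at the reactant end of the path; H6-H4 is 0.79 Å long (bond order 0.84), C4-H4 is 1.97 Å long (0.07), O6-H6 is 1.67 Å long (0.10).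

One question is left, the shape of the whole path: the blind forecast that the path would run in one stage holds: the path runs in one stage.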